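How does a methyl group get from a nitrogen onto a formyl carbon in this reaction, and what does the path look like on the way?

Let us read the drawing atom by atom, and here it is: `C[C:4](N)([CH:3]=O)[NH:1][CH3:2]>>[H]/[N:1]=[C:4](\C)N.O=[CH:3][CH3:2]`. C4 carries four groups: a methyl group, an amino group, the formyl carbon C3 and the nitrogen N1. N1 holds one hydrogen and the methyl carbon C2, so the four atoms C2, N1, C4 and C3 stand in a chain on the left, with C2 and C3 at its two ends. C3 carries its oxygen and its hydrogen, and C2 carries three hydrogens.

On the right there are two molecules. In one, N1 is double-bonded to C4 and keeps its hydrogen, and the methyl group and the amino group on C4 appear unchanged. In the other, C3 is bonded to C2 and keeps its oxygen.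

Now set the two sides against each other. C2-C3 forms. C4-C3 breaks, and C2-N1 breaks. C4-N1 rises to a double bond. In the calculation, the reacting atoms form a ring of four atoms at the transition state. The calculation also tells us that the path runs in one stage.

For the numbers below, energies are given in electronic energy at B3LYP-D3(BJ)/def2-SVP in the gas phase, unless something else is named, and a barrier is counted from the minimum at the reactant end of the path. For the bonds, by bond order is meant the Wiberg bond order in the IAO basis, by charge the IAO charge.

Now watch C2-N1 and C2-C3, with C4-C3 beside them: at 4% of the stretch of the path in which the bonds change the electronic energy at B3LYP-D3(BJ)/def2-SVP in the gas phase is 47.5 kcal/mol above the minimum at the reactant end of the path, with C2-C3 at 2.42 Å (bond order 0.05), C4-C3 at 1.51 Å (0.92), C2-N1 at 1.89 Å (0.90).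

Where does the transition state lie? The transition state lies at 54% of the stretch of the path in which the bonds change. Judged by how far the bond changes have come at the transition state, 51% on average (under 40% early, over 60% late), the transition state is central; the per cent of the stretch says where it lies on the way, which is another measure.

How high is the climb to it? Counted up to it, the path has a barrier in electronic energy above the minimum at the reactant end of the path at B3LYP-D3(BJ)/def2-SVP in the gas phase that comes to 87.5 kcal/mol. Beside it, the calculation also has a barrier in electronic energy above the minimum at the reactant end of the path at ωB97M-V/def2-TZVP//B3LYP-D3(BJ)/def2-SVP in the gas phase that comes to 92.1 kcal/mol.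

Do C2-N1 and C4-C3 change together or one after the other? Along the path C2-N1 changes before C4-C3. C2-N1 is half changed at 43% of the stretch of the path in which the bonds change, and C4-C3 is half changed at 61% of that stretch.

Return to C2-C3, C4-C3 and C2-N1 at the transition state: at 54% of the stretch of the path in which the bonds change the electronic energy at B3LYP-D3(BJ)/def2-SVP in the gas phase is 87.5 kcal/mol above the minimum at the reactant end of the path, with C2-C3 at 2.07 Å (bond order 0.45), C4-C3 at 1.72 Å (0.59), C2-N1 at 2.30 Å (0.29). The point at 54% of that stretch is not the path's end: its energy stands 98.1 kcal/mol above the minimum at the product end of the path. The calculation gives a reaction energy of -10.6 kcal/mol in electronic energy between the minima at the two ends of the path at B3LYP-D3(BJ)/def2-SVP in the gas phase.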